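Take the drawing in front of you and look at which groups sit on the reacting atoms: `C[C@H:3]1[CH:2]=[C:8](c2ncco2)[CH2:4][S:1]1(=O)=O>>C/[CH:3]=[CH:2]\[C:8](c1ncco1)=[CH2:4].O=[S:1]=O`. The step drawn here, read from left to right, is a cheletropic loss of sulfur dioxide from a 3-sulfolene to a diene.

What do you see on the left? A five-membered ring of S1, C3, C2, C8 and C4, with S1 carrying two oxygens as a sulfone. What sits on the two carbons bonded to sulfur? C3 bears a methyl group and one hydrogen and is a stereocentre; C4 is a methylene carbon with two hydrogens. C4 is bonded to C8, which bears an oxazole ring, joined through the carbon between that ring's nitrogen and oxygen. C8 is double-bonded to C2, which has one hydrogen. Which bonds change? C3-S1 breaks and C4-S1 breaks, and S1 leaves with its two oxygens as sulfur dioxide. C3-C2 rises to a double bond, C8-C4 rises to a double bond, and C2-C8 drops to a single bond. What stands on the right? A diene with the chain C3, C2, C8, C4, a methylene end at C4, and the oxazole ring on C8. Across C3-C2 it is drawn with the methyl group cis to C8.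

The structures are the gas-phase ones throughout, and a solvent model is laid on them in single-point calculations; the level is B3LYP-D3(BJ)/def2-SVP throughout, and the kind of energy is electronic; the zero of every barrier is the reactant at its lowest located minimum. From the gas phase to a conductor-like polarizable continuum model of toluene this step's barrier goes from 23.6 kcal/mol to 24.3 kcal/mol: the change of medium shifts the barrier by +0.7 kcal/mol. With 494 steps of this class counted, the barrier shifts by a median of +0.7 kcal/mol, in eight of ten steps by +0.1 kcal/mol to +1.2 kcal/mol; this step is one of the counted; it lies within that span. For a further step that belongs to this class, its barrier in the gas phase plus 0.7 kcal/mol stands for the one in the conductor-like model of toluene, the margin being 0.6 kcal/mol (so far does the span reach from its median); such a margin leaves the continuum model's own error aside; the margin of this class is larger than half of its median shift (0.6 kcal/mol against 0.7 kcal/mol): in eight of ten counted steps the barrier shifts the same way, by +0.1 kcal/mol at one end and +1.2 kcal/mol at the other. Put to this step, the rule gives 23.6 kcal/mol plus 0.7 kcal/mol, or 24.3 kcal/mol: to the tenth the barrier computed in the conductor-like model of toluene; without the 0.7 kcal/mol of the rule the gap is 0.7 kcal/mol. On the same geometries the more reliable ωB97M-V/def2-TZVP gives this step a gas-phase barrier of 38.7 kcal/mol.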